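Shown `CCC/[CH:6]=[S+:3]/[O-:7].CC(=O)[C:8]#[CH:4]>>CCC[C@@H:6]1[S:3][O:7][CH:4]=[C:8]1C(C)=O`, the forecaster thought at once of a three-atom dipole meeting an alkyne. C6 stands at one end of that dipole, S3 carries the positive charge in the middle, and O7 carries the negative charge at the other end. As drawn, from left to right, this step is a 1,3-dipolar cycloaddition of a sulfine (a thiocarbonyl oxide) to an alkyne. Partner A is `CCC/[CH:6]=[S+:3]/[O-:7]`, which bears S3, C6 and O7, and partner B is `[CH:4]#[C:8]C(C)=O`, which bears C4 and C8. C4 is the terminal alkyne carbon, C8 bears the acetyl group, and C6 bears the propyl chain. In the product C6-C8 and O7-C4 are new bonds, and they close a five-membered ring of C6, S3, O7, C4 and C8. The triple bond C8-C4 of partner B is drawn there as a ring double bond, and the double bond C6-S3 of partner A as a single bond.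

What can be said from these drawings alone, before any energy is known? The forecaster reasoned that O7 would be the most nucleophilic site of partner A. It reasoned that the acetyl group would polarize partner B and that C4 would be the most electrophilic position there. The forecaster expected O7-C4 to lead for that reason and to be markedly shorter than C6-C8 at the transition state. It thought C8 less electrophilic, and it expected C6-C8 to stay long. The forecaster argued that a weak dipole would have to pay for the pi character it gave up, and it reasoned that bringing two molecules together would cost free energy as well. The forecaster judged that the acetyl group would lower the electronic cost somewhat but would leave the step far from easy. It pictured one bond advanced and the other still long, and it concluded that the transition state would be central overall. The forecaster guessed a figure for the barrier and a figure for each of the two lengths.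

A sceptic starts with the plainest question: is there a single pass between the two sides, or a chain of them? The path has a single stage. The saddle point has a single imaginary frequency of 428i cm-1. Which bond does the motion at that point stretch? Of the stretching of the two forming bonds in the imaginary mode, C6-C8 makes up 31%, and of the stretching of the two forming bonds in the imaginary mode, O7-C4 makes up 69%.

How high is the pass? What follows is free energy (harmonic, 1 atm) at ωB97M-V/def2-TZVP on geometries from B3LYP-D3(BJ)/def2-SVP in the gas phase wherever nothing else is named, with each barrier counted from the separated molecules. Electronic energy alone gives a 4.3 kcal/mol barrier in electronic energy above the separated molecules at B3LYP-D3(BJ)/def2-SVP in the gas phase. Does a surrounding medium move that figure? Going from the gas phase to the SMD (solvation model based on density) continuum model of toluene at B3LYP-D3(BJ)/def2-SVP, in electronic energy, raises the barrier, counted from the separated molecules, by 1.9 kcal/mol. Going from the gas phase to the SMD (solvation model based on density) continuum model of acetonitrile at B3LYP-D3(BJ)/def2-SVP, in electronic energy, raises the barrier, counted from the separated molecules, by 3.1 kcal/mol. And how much does the answer move with the method? Keeping the structures of the saddle point and of the minima on both sides as B3LYP-D3(BJ)/def2-SVP gave them, the barrier in free energy (harmonic, 1 atm) above the separated molecules in the gas phase is 17.8 kcal/mol at B3LYP-D3(BJ)/def2-SVP, 18.1 kcal/mol at B3LYP-D3(BJ)/6-31G(d), 28.8 kcal/mol at M06-2X/def2-TZVP, 31.2 kcal/mol at ωB97X-D/def2-TZVP and 28.9 kcal/mol at ωB97M-V/def2-TZVP. The blind forecast of 27.0 kcal/mol for the barrier in free energy (harmonic, 1 atm) above the separated molecules at ωB97M-V/def2-TZVP//B3LYP-D3(BJ)/def2-SVP in the gas phase lies 1.9 kcal/mol under the calculated value and counts as a hit.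

What lies on the far side of the pass? The step as a whole carries a reaction energy in free energy (harmonic, 1 atm) between the separate, relaxed molecules of the two sides at ωB97M-V/def2-TZVP//B3LYP-D3(BJ)/def2-SVP in the gas phase that comes to -41.3 kcal/mol.

What does it cost to bend each molecule into its saddle-point shape? The electronic distortion energy of partner A at B3LYP-D3(BJ)/def2-SVP in the gas phase, 9.5 kcal/mol, and that of partner B, 8.9 kcal/mol, are about the same. Between the two stands an electronic interaction energy of -14.2 kcal/mol between the two distorted partners at the transition state at B3LYP-D3(BJ)/def2-SVP in the gas phase. Which pairing of frontier orbitals is the narrower one? The gap from the HOMO of partner B to the LUMO of partner A at B3LYP-D3(BJ)/def2-SVP, 5.4 eV, is larger than the gap from the HOMO of partner A to the LUMO of partner B at B3LYP-D3(BJ)/def2-SVP, 4.9 eV.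

Now the geometry. The scale comes from the path itself, which ends with a C6-C8 distance of 1.52 Å at the product end of the path and an O7-C4 distance of 1.33 Å. The saddle point has a C6-C8 distance of 2.42 Å at the transition state. The forecast of 2.35 Å for C6-C8 is 0.07 Å shorter than the calculated value and counts as a hit. For the other new contact the structure gives an O7-C4 distance of 1.90 Å. The forecast of 1.95 Å for O7-C4 is 0.05 Å longer than the calculated value and counts as a hit.

Distances leave one thing open: how much bonding do those contacts carry? The bond orders are of Wiberg's kind, in the IAO basis and the charges are IAO charges, at B3LYP-D3(BJ)/def2-SVP. The two new bonds carry C6-C8 with a bond order of 0.24 at the transition state and O7-C4 with a bond order of 0.43. The three bonds already present in the partners carry C6-S3 with a bond order of 1.42, C8-C4 with a bond order of 2.38 and S3-O7 with a bond order of 1.09. Has charge moved between the molecules by then? Partner A has given up 0.10 e of charge at the transition state, and partner B has taken up 0.10 e of charge at the transition state.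

One question remains: how far along the way does the saddle point stand? C6-C8 has covered 24% of the way to its product bond order at the transition state, and O7-C4 has covered 36% of the way to its product bond order. The two forming bonds have made 30% of their change in bond order on average. The blind forecast that the transition state would be central does not hold: the transition state is early.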